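Both reactions as drawn join the same partner to a monosubstituted alkene: `[CH2:5]=[O+:2][O-:6].CC(C)(C)OC(=O)[CH:1]=[CH2:3]>>CC(C)(C)OC(=O)[C@H:1]1[O:6][O:2][CH2:5][CH2:3]1` for the tert-butoxycarbonyl member and `[CH2:5]=[O+:2][O-:6].FC(F)(F)C(F)(F)[CH:1]=[CH2:3]>>FC(F)(F)C(F)(F)[C@@H:1]1[O:6][O:2][CH2:5][CH2:3]1` for the pentafluoroethyl member. In each, C3 is the unsubstituted methylene end of the alkene and C1 carries the one substituent. C5-C3 forms at that methylene end, and O6-C1 forms at the substituted carbon. C5-O2 drops to a single bond, and C3-C1 drops to a single bond. The ring that results holds two adjacent oxygens, O2 and O6. The only difference is the group on C1, an atom that gains a bond: in one member an ester carbonyl carbon stands there, in the other a difluorinated carbon bearing a trifluoromethyl end.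

From the structures one would expect the two groups to act on C1 in different ways. The forecaster reasoned that the pentafluoroethyl group would pull electrons through the sigma framework alone. It expected that group to have no orbital for spreading a charge at C1. The ester group should lower the alkene's empty orbital through conjugation and spread charge from C1 over its carbonyl oxygen. The forecaster concluded that the tert-butoxycarbonyl member would have the lower barrier, and it judged how wide that gap would be.

What follows is electronic energy at ωB97M-V/def2-TZVP on geometries from B3LYP-D3(BJ)/def2-SVP in the gas phase wherever nothing else is named, with each barrier counted from the separated molecules. Now the order of the two barriers. The blind forecast that the tert-butoxycarbonyl member would have the lower barrier holds: the barrier in electronic energy above the separated molecules at ωB97M-V/def2-TZVP//B3LYP-D3(BJ)/def2-SVP in the gas phase for the pentafluoroethyl member, -1.6 kcal/mol, is higher than that for the tert-butoxycarbonyl member, -7.2 kcal/mol. Across the one change of group, the barrier in electronic energy above the separated molecules at ωB97M-V/def2-TZVP//B3LYP-D3(BJ)/def2-SVP in the gas phase of the pentafluoroethyl member lies 5.6 kcal/mol above that of the tert-butoxycarbonyl member. The blind forecast of 2.0 kcal/mol for the gap by which the tert-butoxycarbonyl member would lie below the other, both barriers taken in electronic energy above the separated molecules at ωB97M-V/def2-TZVP//B3LYP-D3(BJ)/def2-SVP in the gas phase, came out 3.6 kcal/mol too small.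

Attention turns to each member's transition state. The group stands on C1. The next bond to ask about is O6-C1, the new bond at that carbon. Bond orders are Wiberg bond orders in the IAO basis, at B3LYP-D3(BJ)/def2-SVP. With that bond in view, the two members are about the same in the O6-C1 distance, the mean share of their change in bond order that the two forming bonds have made and the synchronicity, all at the transition state. The optimised structures show lengths of 2.40 Å for C5-C3 and 2.41 Å for O6-C1 at the transition state of the tert-butoxycarbonyl member and lengths of 2.36 Å for C5-C3 and 2.41 Å for O6-C1 at the transition state of the pentafluoroethyl member. The other new bond is C5-C3, at the methylene end. C5-C3 at the transition state of the pentafluoroethyl member, 2.36 Å, is shorter than that bond at the transition state of the tert-butoxycarbonyl member, 2.40 Å. C5-C3 and O6-C1 are about equally far along at the transition state of the pentafluoroethyl member. Along the path, the transition state is early in both members.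

The step ends in the rings `CC(C)(C)OC(=O)[C@@H]1CCOO1` and `FC(F)(F)C(F)(F)[C@H]1CCOO1`. The reaction energy in electronic energy between the separate, relaxed molecules of the two sides at ωB97M-V/def2-TZVP//B3LYP-D3(BJ)/def2-SVP in the gas phase for the pentafluoroethyl member, -70.8 kcal/mol, is lower than that for the tert-butoxycarbonyl member, -69.1 kcal/mol. Finally, the barrier in electronic energy above the separated molecules at B3LYP-D3(BJ)/def2-SVP in the gas phase for the tert-butoxycarbonyl member, -10.8 kcal/mol, is lower than that for the pentafluoroethyl member, -6.3 kcal/mol.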